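`C[C:1](C)=[C:5](N)[N:3]=[CH2:7]`

A: Four atoms carry the change: C1, C5, N3 and C7. At the saddle point they form a ring of four atoms. The starting compound is `C[C:1](C)=[C:5](N)[N:3]=[CH2:7]`, an open chain in which C1 is doubly bonded to C5, C5 bears the amino group and is singly bonded to N3, and N3 is doubly bonded to the methylene carbon C7.

B: And the two chain ends are C1, with its two methyl groups, and C7?

A: Yes. C1-C7 forms, which gives `C[C:1]1(C)[CH2:7][N:3]=[C:5]1N`. In the drawn product C5-C1 drops to a single bond, C5-N3 rises to a double bond, and C7-N3 drops to a single bond.

B: One new bond, none broken, three that change order. How high is the saddle point, and how does the number move when the level changes?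

A: A convention comes before any energy: energies are given in electronic energy at B3LYP-D3(BJ)/def2-SVP in the gas phase, unless something else is named, and a barrier is counted from the minimum at the reactant end of the path. The saddle point and the minima on both sides were optimised there; the other levels are single points on those geometries.

B: Then begin with the level of the geometries.

A: For the ring closure the calculation finds a 32.4 kcal/mol barrier in electronic energy above the minimum at the reactant end of the path at B3LYP-D3(BJ)/def2-SVP in the gas phase. The balance between the two end minima is a reaction energy of -5.0 kcal/mol in electronic energy between the minima at the two ends of the path at B3LYP-D3(BJ)/def2-SVP in the gas phase.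

B: What comes out when the name of the level is kept apart from its dispersion term?

A: The climb then comes out as a 32.6 kcal/mol barrier in electronic energy above the minimum at the reactant end of the path at B3LYP/def2-SVP//B3LYP-D3(BJ)/def2-SVP in the gas phase. As for the shift, set against B3LYP-D3(BJ)/def2-SVP, B3LYP/def2-SVP//B3LYP-D3(BJ)/def2-SVP moves the barrier, counted from the minimum at the reactant end of the path, by 0.2 kcal/mol, which counts as about the same, both in electronic energy in the gas phase. Between the end minima, on the same geometries, comes a reaction energy of -5.1 kcal/mol in electronic energy between the minima at the two ends of the path at B3LYP/def2-SVP//B3LYP-D3(BJ)/def2-SVP in the gas phase.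

B: And the third level, which differs in both parts of its name?

A: There the computed balance is a reaction energy of -6.6 kcal/mol in electronic energy between the minima at the two ends of the path at M06-2X/def2-TZVP//B3LYP-D3(BJ)/def2-SVP in the gas phase. For the climb, set against B3LYP-D3(BJ)/def2-SVP, M06-2X/def2-TZVP//B3LYP-D3(BJ)/def2-SVP raises the barrier, counted from the minimum at the reactant end of the path, by 2.6 kcal/mol, both in electronic energy in the gas phase.

B: Which leaves what value for the barrier itself?

A: On those geometries the ring closure has a 35.0 kcal/mol barrier in electronic energy above the minimum at the reactant end of the path at M06-2X/def2-TZVP//B3LYP-D3(BJ)/def2-SVP in the gas phase.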